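`c1csc([C:6]#[N+:3][O-:7])c1.C/[CH:1]=[CH:4]/CO`

Five atoms make up the ring in which the bonds change: C6, N3 and O7 of one reactant, and C4 and C1 of the other, in `c1csc([C:6]#[N+:3][O-:7])c1.C/[CH:1]=[CH:4]/CO>>C[C@H:1]1[O:7][N:3]=[C:6](c2cccs2)[C@@H:4]1CO`. The step drawn here, read from left to right, is a 1,3-dipolar cycloaddition of a nitrile oxide to an alkene. In the nitrile oxide, `c1csc([C:6]#[N+:3][O-:7])c1`, a thiophene ring is attached through one of its carbons to C6, C6 is joined to N3 by a triple bond, and N3 carries O7. The formal charges are positive on N3 and negative on O7. In the alkene, `C/[CH:1]=[CH:4]/CO`, C1 and C4 are the two carbons of the double bond; C1 bears a methyl group and C4 bears a hydroxymethyl group.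

The product is drawn as `C[C@H:1]1[O:7][N:3]=[C:6](c2cccs2)[C@@H:4]1CO`. Reading across the arrow, two bonds form: C6-C4 and O7-C1. Each joins an end of the chain C6, N3, O7 to an end of the unit C4, C1, so a ring closes, in the sequence C1, O7, N3, C6, C4. C4-C1 drops to a single bond. C6-N3 is drawn triple on the left and double on the right. C6 carries the thiophene ring and C4 the hydroxymethyl group, so the new carbon-carbon bond links those two substituted positions. The new carbon-oxygen bond puts O7 on the carbon that bears the methyl group.

Energies and bond orders now come into the account. Here the level is B3LYP-D3(BJ)/def2-SVP in the gas phase, energies are told in electronic energy and a barrier is measured from the complex of the two partners, save where something else is named. Charges are IAO charges and bond orders are Wiberg bond orders in the IAO basis. The atoms to look at along the path are the pairs C6 and C4, O7 and C1. At 1% of the stretch of the path in which the bonds change, the electronic energy at B3LYP-D3(BJ)/def2-SVP in the gas phase is 9.9 kcal/mol above the complex of the two partners, with C6-C4 at 2.57 Å (bond order 0.05), O7-C1 at 2.63 Å (0.05).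

Where on the path does the transition state lie? The transition state comes at 33% of the stretch of the path in which the bonds change. How high does it stand? The calculation gives a barrier of 15.7 kcal/mol at B3LYP-D3(BJ)/def2-SVP in the gas phase, in electronic energy, above the complex of the two partners, and beside it a barrier of 18.3 kcal/mol at ωB97M-V/def2-TZVP//B3LYP-D3(BJ)/def2-SVP in the gas phase, in electronic energy, above the complex of the two partners. How far have the two forming bonds come at the transition state? Early or late is judged here by the bond orders: on average the two forming bonds have come 26% of their way at the transition state (early under 40%, late over 60%), which makes it early; the place on the way, in per cent of the stretch, is a second measure. The path runs in one stage.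

The bonds to read next are again C6-C4 and O7-C1, the two that close the new ring. At 96% of the stretch of the path in which the bonds change, the electronic energy at B3LYP-D3(BJ)/def2-SVP in the gas phase is 25.2 kcal/mol below the complex of the two partners, with C6-C4 at 1.59 Å (bond order 0.94), O7-C1 at 1.65 Å (0.81). From the point at 96% of that stretch the energy has 12.8 kcal/mol yet to fall to the minimum at the product end of the path. The step has a reaction energy of -38.0 kcal/mol at B3LYP-D3(BJ)/def2-SVP in the gas phase, in electronic energy, between the minima at the two ends of the path. B3LYP-D3(BJ)/def2-SVP puts this step's reaction energy too high: on the same geometries ωB97M-V/def2-TZVP gives -46.7 kcal/mol.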